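As drawn, `C[c:3]1[cH:1][cH:2]c(=O)o[cH:6]1.C[C:5]#[C:4]Br>>C[C:3]1=[CH:1][C@H:2]2C(=O)O[C@@H:6]1[C:4](Br)=[C:5]2C` places a methyl group on C3 of the ring and a hydrogen on each of C1, C2 and C6, with a carbonyl carbon bonded to C2 and the ring oxygen bonded to C6; on the alkyne, C4 carries a bromine atom and C5 a methyl group. The step drawn here, read from left to right, is a Diels-Alder reaction of a 2-pyrone with an alkyne. The pyrone `C[c:3]1[cH:1][cH:2]c(=O)o[cH:6]1` is a six-membered ring in which the ring oxygen links C6 to the carbonyl carbon. Its other ring carbons run in the sequence C2, C1, C3, C6. The alkyne `C[C:5]#[C:4]Br` has the triple bond C5-C4, and neither of these two carbons bears a hydrogen. The two ends of the ring's carbon sequence, C2 and C6, are the atoms that bond to the alkyne. C2-C5 forms, joining the ring carbon beside the carbonyl carbon to the methyl-bearing alkyne carbon. C6-C4 forms, joining the ring carbon beside the ring oxygen to the bromine-bearing alkyne carbon. In the same step C1-C3 rises to a double bond, C2-C1 drops to a single bond, C3-C6 drops to a single bond, and C5-C4 drops to a double bond. The product `C[C:3]1=[CH:1][C@H:2]2C(=O)O[C@@H:6]1[C:4](Br)=[C:5]2C` holds a new six-membered carbocycle of C2, C1, C3, C6, C4 and C5, bridged between C2 and C6 by the carbonyl carbon and the ring oxygen. C2 and C6 are now saturated bridgeheads, each with its hydrogen, and the new double bond carries bromine on C4 and methyl on C5. Electronic energies in the gas phase, barriers from the separated molecules; both levels on geometries from B3LYP-D3(BJ)/def2-SVP. +4.7 kcal/mol: by so much this step's barrier moves from B3LYP-D3(BJ)/def2-SVP, 17.8 kcal/mol, to ωB97M-V/def2-TZVP, 22.5 kcal/mol. In its class, 163 steps computed alike, the same change comes to +4.7 kcal/mol in the median and to between +4.0 kcal/mol and +7.1 kcal/mol in eight of ten: this step lies inside that span. Add the class's median to a barrier at B3LYP-D3(BJ)/def2-SVP: in eight of ten or more of these steps the sum lay within 2.4 kcal/mol of the barrier at ωB97M-V/def2-TZVP; on a next step of the class allow for as much. On this step itself 17.8 kcal/mol with the median added gives 22.5 kcal/mol, 0.0 kcal/mol from the 22.5 kcal/mol at ωB97M-V/def2-TZVP: within that allowance; with nothing added the two barriers lie 4.7 kcal/mol apart; this step is one of the 163 steps counted.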